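We put the reaction on the board as drawn: `N[O:2][CH:3](O)[CH:5]=[O:9]>>N[O:2][CH:5]1[O:9][CH:3]1O`. Which bond has come furthest at the transition state: the one that breaks between the aminooxy oxygen and the carbon bearing the hydroxyl group, or one of the two new carbon-oxygen bonds?

The reactant `N[O:2][CH:3](O)[CH:5]=[O:9]` is an open chain with an aldehyde group next to a carbon that bears a hydroxyl group and an aminooxy group. The product `N[O:2][CH:5]1[O:9][CH:3]1O` holds a ring of three atoms, two carbons and one oxygen. C5-O2 forms, C3-O9 forms, and C3-O2 breaks.

Bond by bond, the Wiberg order (IAO basis, at B3LYP-D3(BJ)/def2-SVP) at the reactant end of the path, then at the transition state, then at the product end: C5-O2 0.05, 0.66, 1.01; C3-O9 0.06, 0.25, 0.89; C3-O2 0.92, 0.19, 0.05; C5-O9 1.93, 1.29, 0.91.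

On the aminooxy oxygen's old bond and the ring-closing bond from the aldehyde oxygen, among the bonds that form or break the one furthest along at the transition state is C3-O2, which breaks, at 83% of its change in bond order; the one least far along is C3-O9, which forms, at 23%.

The synchronicity at the transition state is 0.70: it is counted only over the bonds that form or break (C5-O2, C3-O9 and C3-O2), not over those that only change their order, and 1 would mean that all of them have gone through the same share of their change in bond order.

The transition state has a single imaginary frequency of 353i cm-1; of the stretching of the three forming and breaking bonds in that mode C5-O2 makes up the largest share, 75%.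

Atom by atom, the IAO charge, at B3LYP-D3(BJ)/def2-SVP, in e at the reactant end of the path, the transition state, the product end: C5 0.25, 0.26, 0.25; O9 -0.37, -0.59, -0.44; C3 0.24, 0.23, 0.22; O2 -0.31, -0.35, -0.28.

O9 is the oxygen of the aldehyde group in the reactant and the ring oxygen of the product, with C5 beside it throughout; of the three places it is at the transition state that O9 is most negative: by 0.22 e against the reactant end of the path, by 0.15 e against the product end.

Reactant end of the path, transition state, product end: in that order, the sum of the Wiberg orders of the changing bonds that end at one atom: O9 (C3-O9 and C5-O9): 1.99, 1.54, 1.80, the transition state's the lowest of the three.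

Of every 100 labelled atoms, in the steps computed for this set as this one was, that have two or more changing bonds and are more negative at the transition state than at either end of the path, the sum of these bonds' orders is lowest at the transition state, by 0.10 or more against both ends, in 95, neither lowest nor highest by that much in 5, and highest in 0; O9 is one of the 95 with the lowest sum at the transition state.

For this migration of the aminooxy group with closure of the ring at O9, we write down a barrier of 56.1 kcal/mol in electronic energy above the minimum at the reactant end of the path at ωB97M-V/def2-TZVP//B3LYP-D3(BJ)/def2-SVP in the gas phase.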